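`[CH:7]#[N+:6][O-:8].C/[CH:3]=[N:9]/c1ccccc1`

Let's start with the ring of five atoms in which the bonds change: C3, N9, C7, N6 and O8. Here is the whole reaction as drawn: `[CH:7]#[N+:6][O-:8].C/[CH:3]=[N:9]/c1ccccc1>>C[C@@H:3]1[O:8][N:6]=[CH:7][N:9]1c1ccccc1`. The step drawn here, read from left to right, is a 1,3-dipolar cycloaddition of a nitrile oxide to an imine. Partner A is `[CH:7]#[N+:6][O-:8]`, which bears N6, C7 and O8, and partner B is `C/[CH:3]=[N:9]/c1ccccc1`, which bears C3 and N9.

Now read the drawing with me. What has to form? Two bonds, C7-N9 and O8-C3, and they close the ring. What sits on the reacting atoms? C7 carries one hydrogen, C3 carries a methyl group and a hydrogen, and N9 carries the phenyl ring. In partner A, N6 bears a formal positive charge and O8 a formal negative one; the product ring has neither. C7-N6 is drawn triple on the left and double on the right. N9-C3 drops to a single bond. N6-O8 is drawn single on both sides, so we will let the calculation speak for that one.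

You now have three questions to keep in mind. How long are the new bonds at the saddle point? How far has each come? And how high is the climb?

Take the lengths. The optimised saddle point has C7-N9 at 1.99 Å and O8-C3 at 2.50 Å at the transition state. Compare the finished ring, with C7-N9 measuring 1.38 Å at the product end of the path and O8-C3 measuring 1.43 Å.

To go beyond lengths, we need a measure of bonding: bond orders are Wiberg bond orders in the IAO basis and charges are IAO charges, at B3LYP-D3(BJ)/def2-SVP. So, how far has each new bond come? The bond order of C7-N9 at the transition state, 0.36, is larger than that of O8-C3, 0.16. In terms of progress, C7-N9 has covered 32% of the way to its product bond order at the transition state, and O8-C3 has covered 16% of the way to its product bond order. And the sequence? Along the path C7-N9 changes before O8-C3, and the path runs in two stages through a single transition state, with no minimum between them.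

What about the bonds already present in the partners? The saddle point has a C7-N6 bond order of 2.13 at the transition state, an N9-C3 bond order of 1.67 and an N6-O8 bond order of 1.36.

Where on the path are we, then? On average the two forming bonds stand at 24% of their change in bond order, and this is an early transition state.

Now for the energies. Barriers are counted from the separated molecules; unless something else is named they are given in electronic energy, in the gas phase, at ωB97M-V/def2-TZVP//B3LYP-D3(BJ)/def2-SVP. How high is the climb? The calculation arrives at a barrier in electronic energy above the separated molecules at ωB97M-V/def2-TZVP//B3LYP-D3(BJ)/def2-SVP in the gas phase that comes to 11.6 kcal/mol.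

What does it cost to bend each partner into shape? The electronic distortion energy of partner A at B3LYP-D3(BJ)/def2-SVP in the gas phase, 21.5 kcal/mol, is larger than that of partner B, 1.6 kcal/mol. And what comes back once the two partners interact? Here, the 21.5 kcal/mol of electronic energy to distort partner A, the 1.6 kcal/mol of electronic energy to distort partner B and the electronic interaction energy of -15.1 kcal/mol between them add up to the barrier of 8.0 kcal/mol in electronic energy above the separated molecules at B3LYP-D3(BJ)/def2-SVP in the gas phase.

Finally, where does the step end? It ends at a reaction energy of -44.6 kcal/mol in electronic energy between the separate, relaxed molecules of the two sides at ωB97M-V/def2-TZVP//B3LYP-D3(BJ)/def2-SVP in the gas phase.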